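Let me read the drawing. `CC[C:7]([C:8](C)=[CH2:4])=[CH2:9]` is a diene with two methylene ends, C4 and C9. C4 sits on C8, and C8 carries a methyl group. C9 sits on C7, and C7 carries an ethyl group. `FC(F)C[CH:1]=[O:3]` is an aldehyde. C1 is double-bonded to O3, and C1 carries a hydrogen and a difluoroethyl group. The diene has two different ends. The aldehyde has two different ends as well. Good, that gives me the fork. One end of the diene must bond to C1, the other to O3, and a ring of six atoms closes.

I write the branches down. Path 4 makes C9-C1 and C4-O3: `CC[C:7]([C:8](C)=[CH2:4])=[CH2:9].FC(F)C[CH:1]=[O:3]>>CC[C:7]1=[C:8](C)[CH2:4][O:3][C@H:1](CC(F)F)[CH2:9]1`. Path 2 makes C4-C1 and C9-O3: `CC[C:7]([C:8](C)=[CH2:4])=[CH2:9].FC(F)C[CH:1]=[O:3]>>CC[C:7]1=[C:8](C)[CH2:4][C@@H:1](CC(F)F)[O:3][CH2:9]1`. Those are two different pairings, and the ring carries its oxygen in two different places. Path 1 makes the same two bonds as path 2 and ends in `CC[C:7]1=[C:8](C)[CH2:4][C@H:1](CC(F)F)[O:3][CH2:9]1`. Path 3 makes the same two bonds as path 4 and ends in `CC[C:7]1=[C:8](C)[CH2:4][O:3][C@@H:1](CC(F)F)[CH2:9]1`. Within each pairing the products differ only in the drawn configuration at C1. They are mirror images, and each path gives both, so the drawn hand is arbitrary. The names tell the transition states apart: path 1 and path 3 are endo, path 2 and path 4 are exo. The rest of the drawn change is common. C7-C8 gains double-bond character. C9-C7 and C8-C4 drop to single bonds. C1-O3 drops to a single bond.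

What is open? How high is each barrier? Does the pairing of ends matter, or the endo and exo name? In each transition state, which of the two new bonds has come further?

I need a yardstick for that last one: the bond orders are of Wiberg's kind, in the IAO basis, at B3LYP-D3(BJ)/def2-SVP.

I take path 4. Its saddle point has C9-C1 at 2.01 Å and C4-O3 at 2.10 Å at the transition state of path 4, with a synchronicity of 0.80 at the transition state of path 4. The two forming bonds have made 41% of their change in bond order on average at the transition state of path 4.

Now path 2, the other pairing. The calculation locates C4-C1 at 2.01 Å and C9-O3 at 2.09 Å at the transition state of path 2, with a synchronicity of 0.80 at the transition state of path 2. The two forming bonds have made 41% of their change in bond order on average at the transition state of path 2.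

Path 1 keeps the pairing of path 2 and goes by the endo name. The optimised structure has C4-C1 at 2.00 Å and C9-O3 at 2.11 Å at the transition state of path 1, with a synchronicity of 0.79 at the transition state of path 1. The two forming bonds have made 41% of their change in bond order on average at the transition state of path 1.

Path 3 keeps the pairing of path 4 and goes by the endo name. Its saddle point has C9-C1 at 1.98 Å and C4-O3 at 2.13 Å at the transition state of path 3, with a synchronicity of 0.75 at the transition state of path 3. The two forming bonds have made 41% of their change in bond order on average at the transition state of path 3.

That covers the geometry. Now I want the heights. Here the level is ωB97M-V/def2-TZVP//B3LYP-D3(BJ)/def2-SVP in the gas phase, energies are told in electronic energy and a barrier is measured from the separated molecules, save where something else is named. Path 4 has a 24.1 kcal/mol barrier in electronic energy above the separated molecules at ωB97M-V/def2-TZVP//B3LYP-D3(BJ)/def2-SVP in the gas phase on path 4. Path 2 comes to a 23.8 kcal/mol barrier in electronic energy above the separated molecules at ωB97M-V/def2-TZVP//B3LYP-D3(BJ)/def2-SVP in the gas phase on path 2. Path 1 has a 23.0 kcal/mol barrier in electronic energy above the separated molecules at ωB97M-V/def2-TZVP//B3LYP-D3(BJ)/def2-SVP in the gas phase on path 1. Path 3 shows a 24.0 kcal/mol barrier in electronic energy above the separated molecules at ωB97M-V/def2-TZVP//B3LYP-D3(BJ)/def2-SVP in the gas phase on path 3.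

Which pair do I set side by side? Path 1 and path 2, which share their bonds. The barrier in electronic energy above the separated molecules at ωB97M-V/def2-TZVP//B3LYP-D3(BJ)/def2-SVP in the gas phase of path 2 and that of path 1 lie 0.8 kcal/mol apart, which counts as about the same. Path 1 and path 2 lie too close to name a winner.

Now the whole spread. The series has a range of 1.1 kcal/mol between the lowest and the highest value of the barrier in electronic energy above the separated molecules at ωB97M-V/def2-TZVP//B3LYP-D3(BJ)/def2-SVP in the gas phase in the series. Does the pairing of ends separate the barriers? I hold path 1 against path 4, which differ in pairing and in name. The barrier in electronic energy above the separated molecules at ωB97M-V/def2-TZVP//B3LYP-D3(BJ)/def2-SVP in the gas phase on path 4, 24.1 kcal/mol, is higher than that on path 1, 23.0 kcal/mol. Next I hold path 4 against path 2: the barrier in electronic energy above the separated molecules at ωB97M-V/def2-TZVP//B3LYP-D3(BJ)/def2-SVP in the gas phase on path 4, 24.1 kcal/mol, and that on path 2, 23.8 kcal/mol, are about the same. Then path 2 against path 3: the barrier in electronic energy above the separated molecules at ωB97M-V/def2-TZVP//B3LYP-D3(BJ)/def2-SVP in the gas phase on path 2, 23.8 kcal/mol, and that on path 3, 24.0 kcal/mol, are about the same.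

Now the inside of each transition state. Which new bond has come further? I go through them in turn. C9-C1 is further along than C4-O3 at the transition state of path 4. Turning to the other pairing, at the transition state of path 2, C9-O3 is less advanced than C4-C1. I stay with those two bonds: at the transition state of path 1, C4-C1 is further along than C9-O3. Back to the pairing I began with: at the transition state of path 3, C9-C1 is further along than C4-O3.

Where along the path do the saddle points stand? The transition state is central in all four paths.

One thing remains, the products. How do the four closures compare with the starting molecules? In rising order of the reaction energy in electronic energy between the separate, relaxed molecules of the two sides at ωB97M-V/def2-TZVP//B3LYP-D3(BJ)/def2-SVP in the gas phase: path 3, -31.5 kcal/mol, and path 4, -31.5 kcal/mol, and path 1, -31.0 kcal/mol, and path 2, -31.0 kcal/mol, about the same.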